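`C[C:6]#[N+:4][CH2-:2].COC(=O)[CH:3]=[CH2:8]`

One change only: the group on C3 is methoxycarbonyl in one member and cyanomethyl in the other. Everything else in the pair is identical, including the molecule that both members share, `[CH2-][N+]#CC`.

The methoxycarbonyl member as drawn: `C[C:6]#[N+:4][CH2-:2].COC(=O)[CH:3]=[CH2:8]>>COC(=O)[C@@H:3]1[CH2:2][N:4]=[C:6](C)[CH2:8]1`. The cyanomethyl member as drawn: `C[C:6]#[N+:4][CH2-:2].N#CC[CH:3]=[CH2:8]>>C[C:6]1=[N:4][CH2:2][C@H:3](CC#N)[CH2:8]1`.

Reading the labels: C2 is the methylene end of the shared molecule, and C6 is the carbon that carries the methyl group. Two bonds form in the same step, C6-C8 and C2-C3, and C8-C3 drops to a single bond. Each product is a five-membered ring. In that ring N4 is double-bonded to C6.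

The varied group sits directly on an atom that gains a bond. In the methoxycarbonyl member the carbonyl carbon is bonded straight to C3; in the cyanomethyl member a methylene stands between C3 and the cyano group. C8 carries only hydrogens in both members.

What does the swap do to the barrier? And what differs at the transition state?

Energies next: here the level is ωB97M-V/def2-TZVP//B3LYP-D3(BJ)/def2-SVP in the gas phase, energies are told in electronic energy and a barrier is measured from the separated molecules, save where something else is named. With the two groups in place, from the cyanomethyl member to the methoxycarbonyl member the barrier in electronic energy above the separated molecules at ωB97M-V/def2-TZVP//B3LYP-D3(BJ)/def2-SVP in the gas phase goes down by 5.1 kcal/mol, from 3.8 kcal/mol to -1.3 kcal/mol.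

Now each transition state. The bond orders are of Wiberg's kind, in the IAO basis, at B3LYP-D3(BJ)/def2-SVP. The varied group stands on C3. The bond to ask about is C2-C3, the new bond that closes onto that atom. How far has it come with each group? The share of its change in bond order that C2-C3 has made at the transition state of the methoxycarbonyl member, 11%, is smaller than that at the transition state of the cyanomethyl member, 22%.

Then the other new bond, at the methylene end C8. How far has it come? C6-C8 has covered 19% of the way to its product bond order at the transition state of the methoxycarbonyl member, and C6-C8 has covered 24% of the way to its product bond order at the transition state of the cyanomethyl member. How do the two new bonds stand against each other in the cyanomethyl member? C6-C8 and C2-C3 are about equally far along at the transition state of the cyanomethyl member. Across the pair, how evenly do they change? The synchronicity at the transition state of the methoxycarbonyl member, 0.74, is smaller than that at the transition state of the cyanomethyl member, 0.95. Putting both new bonds into one number, the mean share of their change in bond order that the two forming bonds have made at the transition state of the cyanomethyl member, 23%, is larger than that at the transition state of the methoxycarbonyl member, 15%. Where on the path do these structures sit? The transition state is early in both members.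

Where does each step end? The reaction energy in electronic energy between the separate, relaxed molecules of the two sides at ωB97M-V/def2-TZVP//B3LYP-D3(BJ)/def2-SVP in the gas phase for the cyanomethyl member, -79.9 kcal/mol, is lower than that for the methoxycarbonyl member, -78.7 kcal/mol.

Back at the barriers, a second pair stands beside the one above: the barrier in electronic energy above the separated molecules at B3LYP-D3(BJ)/def2-SVP in the gas phase for the cyanomethyl member, 1.0 kcal/mol, is higher than that for the methoxycarbonyl member, -4.3 kcal/mol.

And the barrier beside the progress of C2-C3 in this pair?

In this pair the lower barrier in electronic energy above the separated molecules at ωB97M-V/def2-TZVP//B3LYP-D3(BJ)/def2-SVP in the gas phase goes with the smaller share of its change in bond order that C2-C3 has made at the transition state.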